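A furyl ring and a methyl group stand on the two carbons of the ring double bond of `C[C:3]1=[C:1](c2ccco2)[CH2:9][S:5](=O)(=O)[CH2:8]1`, and two oxygens stand on the ring sulfur. This ring has five members, one sulfur and four carbons. In the labels, C1 bears the furyl ring and C3 bears the methyl group. C1 is bonded to the methylene carbon C9, and C3 to the methylene carbon C8. Both methylene carbons are bonded to the sulfur S5. One end of the sulfur's bridge therefore stands beside the furyl-bearing carbon, and the other beside the methyl-bearing carbon.

Which bonds must change? C9-S5 and C8-S5 break, and the sulfur leaves with its two oxygens as `O=S=O`. C9-C1 rises to a double bond and C3-C8 rises to a double bond, while C1-C3 drops to a single bond. What remains is the diene `[CH2:8]=[C:3](C)[C:1](=[CH2:9])c1ccco1`, with the furyl ring on C1 and the methyl group on C3.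

What should one expect from these structures? The forecaster reasoned that both bonds to S5 would go in one event through a single transition state, with no intermediate. The forecaster mistakenly expected the furyl ring to spread the character developing at C9 better than the methyl group could at C8, though the furyl ring stands on the middle carbon of the allyl unit C9-C1-C3 and so cannot spread a charge or radical from C9. It concluded that C9-S5 should lengthen ahead of C8-S5. The forecaster judged the loss of sulfur dioxide to be uphill in electronic energy, and it inferred that the transition state should be late. The forecaster reasoned that conjugation of the product diene with the furyl ring should bring the barrier down somewhat.

How are the numbers of the calculation to be read? Here, energies are given in electronic energy at B3LYP-D3(BJ)/def2-SVP in the gas phase, unless something else is named, and a barrier is counted from the minimum at the reactant end of the path. On the bonds themselves, bond orders are Wiberg bond orders in the IAO basis and charges are IAO charges.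

How many stages lie between the reactant end and the product end? The blind forecast that the path would run in one stage holds: the path runs in one stage.

What do S5 and its two carbons look like partway along this path? 50% into the stretch of the path in which the bonds change, the electronic energy at B3LYP-D3(BJ)/def2-SVP in the gas phase stands at 22.1 kcal/mol above the minimum at the reactant end of the path; C9-S5 is 2.05 Å long (bond order 0.53), C8-S5 is 2.47 Å long (0.28).

How high is the climb from the reactant? The calculation gives a 22.1 kcal/mol barrier in electronic energy above the minimum at the reactant end of the path at B3LYP-D3(BJ)/def2-SVP in the gas phase. Beside it stands a 37.3 kcal/mol barrier in electronic energy above the minimum at the reactant end of the path at ωB97M-V/def2-TZVP//B3LYP-D3(BJ)/def2-SVP in the gas phase. The blind forecast of 32.0 kcal/mol for the barrier in electronic energy above the minimum at the reactant end of the path at B3LYP-D3(BJ)/def2-SVP in the gas phase lies 9.9 kcal/mol over the calculated value.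

Where on the path does the saddle point lie? The transition state comes at 53% of the stretch of the path in which the bonds change. The blind forecast that the transition state would be late does not hold: judged by how far the bond changes have come, the transition state is central.

Which of the two bonds to S5 moves first? C8-S5 reaches half of its change at 40% of the stretch of the path in which the bonds change, and C9-S5 reaches half of its change at 61% of that stretch. The blind forecast that C9-S5 would change before C8-S5 along the path does not hold: along the path C9-S5 lags behind C8-S5.

What remains of the two bonds to S5 at the close of the stretch, with the fragments parting? 100% into the stretch of the path in which the bonds change, the electronic energy at B3LYP-D3(BJ)/def2-SVP in the gas phase stands at 13.6 kcal/mol above the minimum at the reactant end of the path; C9-S5 is 2.63 Å long (bond order 0.12), C8-S5 is 3.02 Å long (0.03).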